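`[CH2:4]=[S+:2][O-:5].C/[CH:9]=[CH:8]\c1cccc([N+](=O)[O-])c1`

The bonds C4-C9, O5-C8, C4-S2 and C9-C8 are the ones to watch in this reaction: `[CH2:4]=[S+:2][O-:5].C/[CH:9]=[CH:8]\c1cccc([N+](=O)[O-])c1>>C[C@H:9]1[CH2:4][S:2][O:5][C@H:8]1c1cccc([N+](=O)[O-])c1`. As drawn, from left to right, this step is a 1,3-dipolar cycloaddition of a sulfine (a thiocarbonyl oxide) to an alkene.

What has to be made? Two bonds form, C4-C9 and O5-C8. Each joins an end of the sulfine to an end of the alkene: the methylene carbon C4 goes to C9, and the oxygen O5 goes to C8.

What gives way to them? C4-S2 drops to a single bond, and C9-C8 drops to a single bond. S2-O5 is drawn single on both sides of the arrow, and S2 stays bonded to both C4 and O5. No bond breaks outright, so all the heavy atoms of both molecules end up in one molecule.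

What does the sulfine bring? It brings three atoms in a row: C4, S2 and O5. C4 carries two hydrogens. S2 is drawn with a formal positive charge and O5 with a formal negative charge, and neither carries a further substituent.

What does the alkene bring? It brings two carbons, C9 and C8, each with one hydrogen. C9 bears a methyl group. C8 bears an aryl ring, a six-membered benzene ring with a nitro group in the meta position. The methyl group and the aryl ring are drawn cis across C9-C8.

What is new in the product? It has a five-membered ring of C4, S2, O5, C8 and C9, with no formal charges on S2 and O5. C8 now bears oxygen beside its aryl ring, C9 bears the methylene carbon beside its methyl group, and both are drawn as stereocentres.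

On geometries from B3LYP-D3(BJ)/def2-SVP throughout: electronic energies in the gas phase, with barriers from the separated molecules. The transition state computed for this step is the exo one. 20.8 kcal/mol at M06-2X/def2-TZVP, 21.2 kcal/mol at ωB97M-V/def2-TZVP: this step's barrier moves by +0.4 kcal/mol between the two. The class's own record, 423 steps computed alike: a median move of +0.3 kcal/mol, eight of ten from -0.3 kcal/mol to +0.8 kcal/mol: this step lies inside that span. A small median move, +0.3 kcal/mol: on a next step of this class computed alike allow for 0.6 kcal/mol around the barrier at M06-2X/def2-TZVP with the median added: so near the sum came to the barrier at ωB97M-V/def2-TZVP in eight of ten or more of these steps. For this step the sum is 21.1 kcal/mol and the barrier at ωB97M-V/def2-TZVP 21.2 kcal/mol: 0.1 kcal/mol apart, within the allowance.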